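How high is the barrier here? I turn to the drawing: `C1C[CH:7]1[c:3]1c(c[n:2][n:6]1-[c:4]1[cH:1]cnc2ccc[cH:5][c:8]21)C(=O)N/C(N)=N\[H]`. The moving part is N6-C4, the single bond that joins a pyrazole to a quinoline. Both geometries and energies were taken from a neural network potential, OrbMol v2. I look at the atoms around that bond. What happens here is a biaryl-type turn through the plane. Around N6-C4, C3 bears a branched alkyl carbon, N2 is bare, C8 belongs to a fused ring and C1 bears a hydrogen. In the flat form C3 lines up with C1, and N2 with C8. A second flat form, C3 beside C8, was left out.

The forecaster weighed the flanks of each ring. N2 offered only a lone pair and C3 carried a bulky cyclopropyl group, while C1 held an ordinary hydrogen, H1, and the ring fusion at C8 brought the peri hydrogen H5 inward. The forecaster judged this flat form the easier of the possible pair, for the lone-pair edge at N2 met H5, perhaps even with mild attraction, and the cyclopropyl met only H1. The splay of the five-membered ring eased matters further, leaving the press of the cyclopropyl against H1 as the main cost. The forecaster pictured that ring turning its methine hydrogen H7 toward the quinoline with its methylene arms swung away, yet the neighbouring carbonyl guanidine group limited the retreat, and the bond had to bend and the C3 and C1 edges to splay. A little conjugation regained near the flat form counted for only a small amount, and the forecaster settled on a moderate barrier. At the start the rings were expected to sit nearly perpendicular, slightly short of a full right angle, with both contacts favouring that and conjugation weak.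

Now I read the calculation. I follow the atoms through the turn. The twist about N6-C4 passes from about 60° through 5° at the saddle point to about 65°. At the saddle point the dihedral angle C3-N6-C4-C8 comes to 173°. Then I check the contacts. Where C3 passes C1, the nearest approach is H7···H1 at 2.12 Å. At the saddle point, where N2 meets C8, N2···H5 is down to 2.08 Å. Then I check the ring angle and the bond. The angle C3-N6-C4 reads 130° at the saddle point, against 128° at the start and 127° at the end. At the saddle point N6-C4 measures 1.43 Å; it is 1.42 Å at the start and 1.42 Å at the end. Now I turn to the energy. Counting starts at the first minimum, in gas-phase electronic energy. The computation returns a 10.4 kcal/mol barrier. The barrier comes from one initial conformer. The end lies at 0.3 kcal/mol against the start, which counts as level. The potential was fitted to ωB97M-V/def2-TZVPD. The forecast now meets the numbers. The forecast of 9.0 kcal/mol for the barrier ended up 1.4 kcal/mol too low. For the twist at the start the guess was 76°, about 16° too wide.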